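Let us write up the bonds that change in `C[C:2](/[CH:8]=[CH:6]/c1ccncc1)=[N+:7]=[N-:3]>>C[C:2]1=[CH:8][C@H:6](c2ccncc2)[N:3]=[N:7]1`: we make C6-N3 and we break none. On the board, C6-C8 and C2-N7 drop to single bonds and C8-C2 rises to a double bond. Reading the right-hand side, C2, C8, C6, N3 and N7 now stand in a five-membered ring, with the methyl group on C2 and the pyridine ring on C6, which also keeps one hydrogen. The step drawn here, read from left to right, is a 1,5-electrocyclisation of a vinyldiazo compound to a 3H-pyrazole.

We locate the saddle point and the minima on both sides once, at B3LYP-D3(BJ)/def2-SVP in the gas phase, and every other level on the board is a single point on those geometries. That leaves us with plain questions. How high is the barrier at each level? What does the reaction energy come to at each? And how far does each barrier lie from the one at the geometry's own level?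

For the whole board, unless the sentence names something else, read every energy as electronic energy at B3LYP-D3(BJ)/def2-SVP in the gas phase and every barrier as measured from the minimum at the reactant end of the path. Our reference line is a barrier of 22.5 kcal/mol above the minimum at the reactant end of the path, in electronic energy at B3LYP-D3(BJ)/def2-SVP in the gas phase. Beside it we write the single points, beginning with a barrier of 21.5 kcal/mol above the minimum at the reactant end of the path, in electronic energy at B3LYP/6-31G(d)//B3LYP-D3(BJ)/def2-SVP in the gas phase. The next line on the board carries a barrier of 24.5 kcal/mol above the minimum at the reactant end of the path, in electronic energy at M06-2X/6-31G(d)//B3LYP-D3(BJ)/def2-SVP in the gas phase. Under that stands a barrier of 21.8 kcal/mol above the minimum at the reactant end of the path, in electronic energy at PBE0-D3(BJ)/def2-TZVP//B3LYP-D3(BJ)/def2-SVP in the gas phase. Two lines remain, with one name and two basis sets, and the first of them holds a barrier of 23.4 kcal/mol above the minimum at the reactant end of the path, in electronic energy at ωB97X-D/6-311+G(d,p)//B3LYP-D3(BJ)/def2-SVP in the gas phase. The closing line of the column holds a barrier of 24.4 kcal/mol above the minimum at the reactant end of the path, in electronic energy at ωB97X-D/def2-TZVP//B3LYP-D3(BJ)/def2-SVP in the gas phase.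

Now the reaction energies, in the same order of levels, for the two structures we have drawn. Our reference line carries a reaction energy that comes to -1.8 kcal/mol between the minima at the two ends of the path, in electronic energy at B3LYP-D3(BJ)/def2-SVP in the gas phase. The single points begin with a reaction energy that comes to -4.0 kcal/mol between the minima at the two ends of the path, in electronic energy at B3LYP/6-31G(d)//B3LYP-D3(BJ)/def2-SVP in the gas phase. The next line carries a reaction energy that comes to -10.1 kcal/mol between the minima at the two ends of the path, in electronic energy at M06-2X/6-31G(d)//B3LYP-D3(BJ)/def2-SVP in the gas phase. Under that we write a reaction energy that comes to -7.7 kcal/mol between the minima at the two ends of the path, in electronic energy at PBE0-D3(BJ)/def2-TZVP//B3LYP-D3(BJ)/def2-SVP in the gas phase. The pair with one name then gives a reaction energy that comes to -10.5 kcal/mol between the minima at the two ends of the path, in electronic energy at ωB97X-D/6-311+G(d,p)//B3LYP-D3(BJ)/def2-SVP in the gas phase. We close this column with a reaction energy that comes to -8.9 kcal/mol between the minima at the two ends of the path, in electronic energy at ωB97X-D/def2-TZVP//B3LYP-D3(BJ)/def2-SVP in the gas phase.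

That brings us back to the barriers and to our remaining question, taken level by level in the same order. For the opening entry, with B3LYP-D3(BJ)/def2-SVP as the reference, M06-2X/6-31G(d)//B3LYP-D3(BJ)/def2-SVP gives a barrier, counted from the minimum at the reactant end of the path, that is 2.0 kcal/mol higher, in electronic energy in the gas phase. We turn to the next level on the board, where with B3LYP-D3(BJ)/def2-SVP as the reference, PBE0-D3(BJ)/def2-TZVP//B3LYP-D3(BJ)/def2-SVP moves the barrier, counted from the minimum at the reactant end of the path, by no more than 0.7 kcal/mol, in electronic energy in the gas phase: the two values count as about the same. The pair with one name remains, and for its opening entry, with B3LYP-D3(BJ)/def2-SVP as the reference, ωB97X-D/6-311+G(d,p)//B3LYP-D3(BJ)/def2-SVP moves the barrier, counted from the minimum at the reactant end of the path, by no more than 0.9 kcal/mol, in electronic energy in the gas phase: the two values count as about the same. For its closing entry, with B3LYP-D3(BJ)/def2-SVP as the reference, ωB97X-D/def2-TZVP//B3LYP-D3(BJ)/def2-SVP gives a barrier, counted from the minimum at the reactant end of the path, that is 1.9 kcal/mol higher, in electronic energy in the gas phase.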